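The nitrone `C=C/[CH:1]=[N+:4](/C)[O-:6]` carries a vinyl group and one hydrogen on C1 and a methyl group on N4; N4 holds the positive formal charge, and the terminal oxygen O6 holds the negative one. The imine `FC(F)(F)[N:8]=[CH2:9]` has a trifluoromethyl group on N8, and its other end, C9, is a methylene carbon with two hydrogens. The product drawn from these two molecules is `C=C[C@@H:1]1[N:4](C)[O:6][N:8](C(F)(F)F)[CH2:9]1`. The step drawn here, read from left to right, is a 1,3-dipolar cycloaddition of a nitrone to an imine. This way round is one of two ways in which these two partners could add; calculation alone does not settle which way such partners take in an experiment. On the product side two bonds are new: C1-C9 forms between the carbon of the nitrone and the carbon of the imine, and O6-N8 forms between the oxygen of the nitrone and the nitrogen of the imine. The two carbon-nitrogen double bonds of the reactants are gone: C1-N4 drops to a single bond, and C9-N8 drops to a single bond. The product is a neutral molecule with no formal charges. Its ring has five members, two carbons, two nitrogens and one oxygen, with the oxygen between the two nitrogens. C1 is drawn as a stereocentre with one defined configuration, its four neighbours being N4, C9, the vinyl carbon and hydrogen. Electronic energies in the gas phase are used throughout; the geometries come from B3LYP-D3(BJ)/def2-SVP and stay the same at both levels; each reaction energy is taken between the separate, relaxed molecules of the two sides. This step's reaction energy is 8.9 kcal/mol at B3LYP-D3(BJ)/def2-SVP and 4.3 kcal/mol at ωB97M-V/def2-TZVP, a shift of -4.6 kcal/mol. Among the 73 steps counted for this class, the shift has a median of -2.9 kcal/mol, eight of ten from -5.4 kcal/mol to -1.5 kcal/mol; this step is not among those counted; it lies inside that span. Given a further step of the class, take 2.9 kcal/mol off the value at B3LYP-D3(BJ)/def2-SVP, and the result estimates its reaction energy at ωB97M-V/def2-TZVP, with a margin of 2.5 kcal/mol (how far the span above reaches from its median); such a margin covers the move from one level to the other and says nothing of the error left at the second. Applied to this step, the rule turns 8.9 kcal/mol into 6.0 kcal/mol (less 2.9 kcal/mol); the calculation at ωB97M-V/def2-TZVP has 4.3 kcal/mol, 1.7 kcal/mol away, inside the margin.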